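`[CH:7]#[N+:5][S-:3].C[C:9](c1ncco1)=[O:4]`

One group changes, and I start there: the hydrogen on C7 of `[CH:7]#[N+:5][S-:3]` becomes a difluoromethyl group in `FC(F)[C:7]#[N+:5][S-:3]`. Everything else stays the same. The partner in both reactions is `C[C:9](c1ncco1)=[O:4]`, an oxazole ring that carries an acetyl group, with C9 as the carbonyl carbon and O4 as the carbonyl oxygen.

Now I draw the step for the hydrogen member: `[CH:7]#[N+:5][S-:3].C[C:9](c1ncco1)=[O:4]>>C[C@:9]1(c2ncco2)[S:3][N:5]=[CH:7][O:4]1`. The difluoromethyl member runs the same way: `FC(F)[C:7]#[N+:5][S-:3].C[C:9](c1ncco1)=[O:4]>>C[C@@:9]1(c2ncco2)[S:3][N:5]=[C:7](C(F)F)[O:4]1`. I read off the changes. C7 and S3 are the two ends of a three-atom chain, with N5 between them. O4 and C9 are the two ends of the carbonyl. Two bonds form, C7-O4 and S3-C9. O4-C9 drops to a single bond, and N5-C7 drops from a triple to a double bond. The drawn product carries a new five-membered ring.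

I place the varied group now. It stands directly on C7, an atom that gains a bond. It is a reacting atom, and I keep that in mind.

My questions are plain. How high is the barrier in each member? How far has each new bond come at the transition state? What charge sits on C7? Where does each step end?

I need a convention for the energies. Energies are given in electronic energy at ωB97M-V/def2-TZVP//B3LYP-D3(BJ)/def2-SVP in the gas phase, unless something else is named, and a barrier is counted from the separated molecules. I take the barrier now. From the hydrogen member to the difluoromethyl member the barrier in electronic energy above the separated molecules at ωB97M-V/def2-TZVP//B3LYP-D3(BJ)/def2-SVP in the gas phase goes down by 2.7 kcal/mol, from 7.1 kcal/mol to 4.4 kcal/mol.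

Next I look at the two transition states. The bond orders are of Wiberg's kind, in the IAO basis and the charges are IAO charges, at B3LYP-D3(BJ)/def2-SVP. I locate them on the path: the transition state is early in both members.

The varied group stands on C7. The bond to ask about next is C7-O4, and its partner in the ring closure is S3-C9. How do those two compare in the hydrogen member? Here, at the transition state of the hydrogen member, C7-O4 and S3-C9 are about equally far along. I set the members side by side, and the two members are about the same in the share of its change in bond order that C7-O4 has made, the share of its change in bond order that S3-C9 has made, the charge on O4 and the charge on C9, all at the transition state.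

I move to the atom that carries the change. What charge sits on C7? The charge on C7 at the transition state of the hydrogen member, 0.09 e, is more negative than that at the transition state of the difluoromethyl member, 0.19 e.

Then I go to the far end of the chain, and I ask the same of S3. The calculation finds -0.03 e on S3 at the transition state of the hydrogen member, against -0.01 e on S3 at the transition state of the difluoromethyl member.

I follow each path to its product. Where does each step end? The reaction energy in electronic energy between the separate, relaxed molecules of the two sides at ωB97M-V/def2-TZVP//B3LYP-D3(BJ)/def2-SVP in the gas phase for the difluoromethyl member, -43.3 kcal/mol, is lower than that for the hydrogen member, -38.7 kcal/mol.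

One barrier comparison remains, and I close with it. The barrier in electronic energy above the separated molecules at B3LYP-D3(BJ)/def2-SVP in the gas phase for the hydrogen member, 3.0 kcal/mol, is higher than that for the difluoromethyl member, 0.5 kcal/mol.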